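Exam question: which bonds have to be made and broken, named by atom label, in `Clc1ccccc1[N:9]=[N+:3]=[N-:6].C[C:2]1=[CH:4]C1>>C[C@:2]12C[C@H:4]1[N:6]=[N:3][N:9]2c1ccccc1Cl`, and what barrier does the step have?

The step drawn here, read from left to right, is a 1,3-dipolar cycloaddition of an azide to an alkene.

Two bonds have to be made, N9-C2 and N6-C4, and no bond breaks outright. N9-N3 drops to a single bond, and C2-C4 drops to a single bond. N6-N3 is drawn as a double bond on both sides of the arrow.

The azide is `[N-:6]=[N+:3]=[N:9]c1ccccc1Cl`: a benzene ring with a chlorine on the ring carbon next to the one that carries the chain of three nitrogens. In that chain N9 is the atom bonded to the ring, N3 is the central atom with the formal positive charge, and N6 is the terminal atom with the formal negative charge. The alkene is `C[C:2]1=[CH:4]C1`, a three-membered carbon ring. Its double bond joins C2 and C4; C2 bears a methyl group, C4 bears one hydrogen, and the third ring atom is a methylene carbon bonded to both. The two ends of the azide meet different carbons: N9, with its aryl group, meets the methyl-bearing C2, and the terminal N6 meets the hydrogen-bearing C4.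

The product is `C[C@:2]12C[C@H:4]1[N:6]=[N:3][N:9]2c1ccccc1Cl`. New in it is a five-membered ring of C2, C4, N6, N3 and N9, which shares its C2-C4 edge with the three-membered carbon ring. C2 now bears N9 beside its methyl group, and C4 bears N6 beside its hydrogen. Both carbons are drawn as stereocentres.

On geometries from B3LYP-D3(BJ)/def2-SVP throughout: electronic energies in the gas phase, with barriers from the separated molecules.

This step's barrier reads 15.8 kcal/mol at M06-2X/def2-TZVP and 12.7 kcal/mol at ωB97M-V/def2-TZVP, a move by -3.1 kcal/mol.

Over 443 steps of the class, computed alike, that change has a median of -2.4 kcal/mol; its middle eight tenths run from -2.7 kcal/mol to -1.9 kcal/mol: this step lies under the lower end of that span.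

The barrier at M06-2X/def2-TZVP with the class's median added came within 0.5 kcal/mol of the barrier at ωB97M-V/def2-TZVP in eight of ten or more of these steps: allow for as much on a next step of the class.

This step's own sum, 13.4 kcal/mol, misses its barrier at ωB97M-V/def2-TZVP by 0.7 kcal/mol: more than the allowance.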